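How far along its path does the saddle point of this step lie, and where does that place the step among others of its class?

Take the groups at the reacting atoms from the drawing, `C/[N+:1]([CH2-:2])=[CH:3]\C#N.C1CC1[C:8]#[CH:5]>>C[N:1]1[CH2:2][CH:5]=[C:8](C2CC2)[C@@H:3]1C#N`. C3 carries a cyano group and one hydrogen, and a double bond joins it to N1. N1 carries a methyl group as its third substituent, and it bears the positive formal charge. C2 is a methylene end with two hydrogens, it bears the negative formal charge, and a single bond joins it to N1. The molecule `[CH2-:2]/[N+:1](C)=[CH:3]/C#N` therefore offers a chain of three reacting atoms, C2, N1 and C3, with a cyano group on one terminus and only hydrogens on the other. The molecule `[CH:5]#[C:8]C1CC1` has a cyclopropyl group on C8, while C5 is the terminal carbon and carries one hydrogen. One carbon of its triple bond is thus substituted, and the other is not.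

The step drawn here, read from left to right, is a 1,3-dipolar cycloaddition of an azomethine ylide to an alkyne.

The new bonds join the termini of the chain to the two carbons of the triple bond. C3, the carbon with the cyano group, bonds to C8, the carbon with the cyclopropyl group, so C3-C8 forms. C2, the methylene end, bonds to C5, the carbon with the hydrogen, so C2-C5 forms. Two bonds form, both in the same step, and every atom stays attached to the neighbours it had. C8-C5 drops to a double bond. N1 has three single bonds in the product and no formal charge, and C2 has no formal charge either.

The product, `C[N:1]1[CH2:2][CH:5]=[C:8](C2CC2)[C@@H:3]1C#N`, is a five-membered ring of one nitrogen and four carbons, with one double bond in it. Going round that ring, the atoms run N1, C2, C5, C8, C3. Each keeps what it carried: the methyl group on N1, two hydrogens on C2, one hydrogen on C5, the cyclopropyl group on C8, and the cyano group and one hydrogen on C3. C3 is drawn as a stereocentre with a defined configuration.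

Energies are electronic, at B3LYP-D3(BJ)/def2-SVP in the gas phase, counted from the complex of the two partners; how far a bond has come means the share made of its change in Wiberg bond order between the path's two ends. 6.8 kcal/mol is the barrier, -65.6 kcal/mol the reaction energy. The saddle point in numbers: C3-C8 2.54 Å (bond order 0.18) and C2-C5 2.32 Å (bond order 0.27). At the saddle point the two forming bonds have come 22% of their way on the mean; its class, 123 steps computed alike, has a median of 21%, with eight of ten from 15% to 23%: this step lies at the upper edge of that span, within a point of its end. Cut in two at their median reaction energy, -67.2 kcal/mol, these steps part so: the more downhill half has its saddle points at a median of 19%, the other half at 22%: in this class the bonds have come less far at the saddle points of the more downhill steps; this step is of the less downhill half. Its class beside two others computed alike, in the order of their median reaction energies; each gives that median and the median of how far the bonds have come at the saddle points: this step's class, 123 steps: -67.2 kcal/mol, 21%; a transfer of two hydrogens from formic acid to a carbonyl group, drawn as one step, 66 steps: -17.7 kcal/mol, 42%; a [2+2] cycloreversion of a cyclobutanone to a ketene and an alkene, 32 steps: +22.7 kcal/mol, 52%. Within 6 points of the median of this step's class: there lie eight of ten or more of its steps, and so much a next step of the class has to allow for; less far the more downhill that next step is.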